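I start with the drawing. In `Clc1ccccc1/[CH:9]=[CH:4]/[CH2:5][O:6][CH:7]=[CH2:1]` the carbon C9 carries the aryl ring, a phenyl with chlorine at the ortho position. C9 is double-bonded to C4, and that double bond is drawn trans. C4 carries one hydrogen and leads on to C5, a methylene next to oxygen. O6 links C5 to C7. C7 is double-bonded to C1, and C1 is a methylene end with only hydrogens. The chain C1, C7, O6, C5, C4, C9 has six atoms, and its two ends are C1 and C9.

I write the change down: `Clc1ccccc1/[CH:9]=[CH:4]/[CH2:5][O:6][CH:7]=[CH2:1]>>Clc1ccccc1[C@H:9]([CH2:1][CH:7]=[O:6])[CH:4]=[CH2:5]`. C1-C9 forms. O6-C5 breaks. C7-O6 rises to a double bond. C5-C4 rises to a double bond. C1-C7 drops to a single bond. C4-C9 drops to a single bond. The product is `[CH2:5]=[CH:4][C@@H:9]([CH2:1][CH:7]=[O:6])c1ccccc1Cl`, with an aldehyde end at C7 and a terminal alkene at C4 and C5.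

Where is the fork? It lies in the shape. At the transition state the reacting atoms form a ring of six atoms. One path goes by the chair, the other by the boat. Each path changes the bonds I just listed.

Now to what a forecaster expected from the structures. The forecaster expected that the chair path would have the lower barrier. It reasoned that the chair would keep all six atoms staggered with the partial bonds well aligned. It thought that the boat would bring C7 and C4 over one another and would give poorer overlap at C1-C9. The forecaster judged that the aryl ring on C9 would sit clear of the rest of the ring in the chair. It expected that the same group would be pushed toward the vinyl ether part in the boat. The forecaster assumed that C1 with its hydrogens would offer nothing to favor the boat. It guessed that the aryl group would enlarge the gap somewhat beyond that of a plain system.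

Before any energy I fix the convention: barriers are counted from the reactant at its lowest located minimum; unless something else is named they are given in electronic energy, in the gas phase, at ωB97M-V/def2-TZVP//B3LYP-D3(BJ)/def2-SVP. On the order of the two barriers: the blind forecast that the chair path would have the lower barrier holds: the barrier in electronic energy above the reactant at its lowest located minimum at ωB97M-V/def2-TZVP//B3LYP-D3(BJ)/def2-SVP in the gas phase on the boat path, 37.2 kcal/mol, is higher than that on the chair path, 32.8 kcal/mol. The blind forecast of 6.0 kcal/mol for the gap by which the chair path would lie below the other, both barriers taken in electronic energy above the reactant at its lowest located minimum at ωB97M-V/def2-TZVP//B3LYP-D3(BJ)/def2-SVP in the gas phase, came out 1.6 kcal/mol too large, which counts as a hit.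

Now I walk each path to its transition state. I want to know how far the bonds have moved. By bond order is meant the Wiberg bond order in the IAO basis, at B3LYP-D3(BJ)/def2-SVP.

I take the chair path: O6-C5 has covered 60% of the way to its product bond order at the chair transition state. I set the forming bond C1-C9 beside it: at the chair transition state, O6-C5 is further along than C1-C9. The optimised structure has a synchronicity of 0.66 at the chair transition state.

Now the boat path. O6-C5 has covered 65% of the way to its product bond order at the boat transition state. I ask the question about the forming bond again: O6-C5 is further along than C1-C9 at the boat transition state. This saddle point comes with a synchronicity of 0.59 at the boat transition state.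

I set the two barriers against each other. The barrier in electronic energy above the reactant at its lowest located minimum at ωB97M-V/def2-TZVP//B3LYP-D3(BJ)/def2-SVP in the gas phase of the chair path lies 4.4 kcal/mol below that of the boat path. That settles the fork: the chair path is favoured over the boat path, of the paths computed.

What separates the two saddle points? I take the bond changes themselves: the two paths are about the same in the mean share of their change in bond order that the two forming and breaking bonds have made and the share of its change in bond order that C1-C9 has made, all at the transition state. Next I ask where they sit on the path: the transition state is central in both paths. I still want a difference between them, and I find one here: the synchronicity at the boat transition state, 0.59, is smaller than that at the chair transition state, 0.66.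

I look at the two ends of the reaction: the reaction energy in electronic energy between the separate, relaxed molecules of the two sides at ωB97M-V/def2-TZVP//B3LYP-D3(BJ)/def2-SVP in the gas phase on the boat path, -15.0 kcal/mol, and that on the chair path, -15.0 kcal/mol, are about the same. Last I take the barriers at the other level: the barrier in electronic energy above the reactant at its lowest located minimum at B3LYP-D3(BJ)/def2-SVP in the gas phase on the chair path, 27.0 kcal/mol, is lower than that on the boat path, 30.1 kcal/mol.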